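`C/[CH:3]=[CH:5]\[CH:1]=[O:4].C/[CH:7]=[CH:6]\c1ccco1`

Notes for later; start with the drawing. On the aldehyde partner, C1 carries the oxygen O4 and is joined to C5, C5 is double-bonded to C3, and C3 carries a methyl group. On the other partner, C7 carries a methyl group and is double-bonded to C6, and C6 carries a furan ring. The whole step as drawn: `C/[CH:3]=[CH:5]\[CH:1]=[O:4].C/[CH:7]=[CH:6]\c1ccco1>>C[C@@H:3]1[CH:5]=[CH:1][O:4][C@H:6](c2ccco2)[C@@H:7]1C`. The step drawn here, read from left to right, is a hetero-Diels-Alder reaction of a heterodiene with an alkene.

Two bonds form, C3-C7 between the two methyl-bearing carbons and O4-C6 between the aldehyde oxygen and the furan-bearing carbon. C5-C1 rises to a double bond, C3-C5 drops to a single bond, C1-O4 drops to a single bond and C7-C6 drops to a single bond.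

From the structures one would expect the furan ring to feed electron density through C6 toward C7. The forecaster reasoned that C7 would then be the nucleophilic end and that it would pair with the electrophilic carbon C3. C6 would take on cationic character, and O4 would capture it. The forecaster concluded that C3-C7 should change before O4-C6. The forecaster thought the furan ring and the aldehyde oxygen would stabilise the developing charges, and it reasoned that the methyl groups on C3 and C7 would work against that. From that balance it guessed a value for the barrier. The transition state should be central, and the path should run in one stage with no intermediate.

Now the calculation. Unless the sentence names something else, read every energy as electronic energy at B3LYP-D3(BJ)/def2-SVP in the gas phase and every barrier as measured from the complex of the two partners. The bond orders are of Wiberg's kind, in the IAO basis and the charges are IAO charges. The atoms to watch along the path are C3, C7, O4 and C6. Once 2% of the stretch of the path in which the bonds change lies behind, the electronic energy at B3LYP-D3(BJ)/def2-SVP in the gas phase has come to 14.0 kcal/mol above the complex of the two partners; C3-C7 measures 2.51 Å (bond order 0.08), O4-C6 measures 2.67 Å (0.03).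

Where does the transition state lie? The transition state comes at 35% of the stretch of the path in which the bonds change. The blind forecast that the transition state would be central does not hold: early or late is judged here by the bond orders: on average the two forming bonds have come 38% of their way at the transition state (early under 40%, late over 60%), which makes it early; the place on the way, in per cent of the stretch, is a second measure.

How high is the barrier? The calculation arrives at a barrier that comes to 32.9 kcal/mol in electronic energy above the complex of the two partners at ωB97M-V/def2-TZVP//B3LYP-D3(BJ)/def2-SVP in the gas phase. Beside it stands a barrier that comes to 27.0 kcal/mol in electronic energy above the complex of the two partners at B3LYP-D3(BJ)/def2-SVP in the gas phase. The blind forecast of 24.0 kcal/mol for the barrier in electronic energy above the complex of the two partners at B3LYP-D3(BJ)/def2-SVP in the gas phase turned out 3.0 kcal/mol too low.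

Do the two bonds change together or one after the other? C3-C7 reaches half of its change at 32% of the stretch of the path in which the bonds change, and O4-C6 reaches half of its change at 66% of that stretch. The blind forecast that C3-C7 would change before O4-C6 along the path holds: along the path C3-C7 changes before O4-C6. As for the stages, the forecast that the path would run in one stage holds: the path has a single stage.

Back to O4 and C6. Once 77% of the stretch of the path in which the bonds change lies behind, the electronic energy at B3LYP-D3(BJ)/def2-SVP in the gas phase has come to 15.2 kcal/mol above the complex of the two partners; C3-C7 measures 1.58 Å (bond order 0.92), O4-C6 measures 1.93 Å (0.60). At 77% of that stretch the path is not yet at its end: the energy there lies 31.5 kcal/mol above the minimum at the product end of the path. In the calculation the step has a -16.3 kcal/mol reaction energy in electronic energy between the minima at the two ends of the path at B3LYP-D3(BJ)/def2-SVP in the gas phase.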